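`C[C:9]1(C)[O:3][CH:1]=[C:5]1c1cccc([N+](=O)[O-])c1>>C[C:9](C)=[C:5](c1cccc([N+](=O)[O-])c1)[CH:1]=[O:3]`

`C[C:9]1(C)[O:3][CH:1]=[C:5]1C(=O)C(F)(F)F>>C[C:9](C)=[C:5](C(=O)C(F)(F)F)[CH:1]=[O:3]`

Each of the two reactions drawn here, read from left to right, is a four-electron ring opening of a 2H-oxete.

What stays the same in the 3-nitrophenyl member and the trifluoroacetyl member is the ring and what happens to it. Each starting molecule is a four-membered ring of three carbons and one oxygen. Going round it from the oxygen: O3 is bonded to C1, a ring carbon carrying one hydrogen; C1 is double-bonded to C5; C5 is bonded to C9; and C9, which carries two methyl groups, closes the ring back to O3. One bond breaks, O3-C9, and that opens the ring. No bond forms between atoms that were unbonded. The bonds that remain rearrange: C1-C5 drops to a single bond, C5-C9 rises to a double bond, and O3-C1 rises to a double bond.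

The one group that differs stands on C5. In the 3-nitrophenyl member it is a benzene ring joined to C5 through one ring carbon, with a nitro group at the meta position. In the trifluoroacetyl member it is a ketone carbonyl joined to C5 through its carbon, and that carbon carries a trifluoromethyl group. C5 keeps all its neighbours through the reaction, and it is bonded directly to C9, one end of the bond that breaks.

Each product is an open chain: an aldehyde at C1, with C5 carrying the group and double-bonded to C9, whose two methyl groups remain. The product of the trifluoroacetyl member holds a ketone as well as the aldehyde.

A barrier means, for both members, the height above the reactant at its lowest located minimum; the kind of energy and the medium stay the same throughout: electronic energy, in the gas phase; one set of geometries, from B3LYP-D3(BJ)/def2-SVP, serves both levels; which barrier is the lower is said only for gaps over 1.0 kcal/mol.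

The barriers at B3LYP-D3(BJ)/def2-SVP are 24.0 kcal/mol for the 3-nitrophenyl member and 18.9 kcal/mol for the trifluoroacetyl member: the two lie 5.1 kcal/mol apart, and the trifluoroacetyl member has the lower barrier.

At B3LYP-D3(BJ)/def2-TZVP, the 3-nitrophenyl member has a barrier of 22.2 kcal/mol and the trifluoroacetyl member one of 17.4 kcal/mol: the two lie 4.8 kcal/mol apart, and the trifluoroacetyl member has the lower barrier.

Between B3LYP-D3(BJ)/def2-SVP and B3LYP-D3(BJ)/def2-TZVP the two barriers move by -1.8 kcal/mol (the 3-nitrophenyl member) and -1.5 kcal/mol (the trifluoroacetyl member); the trifluoroacetyl member's barrier less the 3-nitrophenyl member's makes a gap of -5.1 kcal/mol before the change and of -4.8 kcal/mol after, a move of 0.3 kcal/mol.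

Among 368 counted pairs that 264 reactions of the class form, barriers move by 1.8 kcal/mol in the median, gaps by 0.3 kcal/mol, each taken without its sign; in eight of ten pairs the gap moves by 0.6 kcal/mol at most; 296 of the pairs have a gap that is called at B3LYP-D3(BJ)/def2-SVP: at B3LYP-D3(BJ)/def2-TZVP the order is kept in 291 of these, turned round in none and too close to call in 5; this pair is one of those counted.

When a further pair of the class is taken up, the estimate of the gap at B3LYP-D3(BJ)/def2-TZVP is the gap at B3LYP-D3(BJ)/def2-SVP, to within 0.6 kcal/mol in eight cases of ten; a single barrier is another matter: its median move, 1.8 kcal/mol, is at least twice the gap's, 0.3 kcal/mol; what is counted is how the change of level carries through a pair, not the error of either level.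

Worked on this pair: a move of 0.3 kcal/mol, within the 0.6 kcal/mol that eight of ten keep; the trifluoroacetyl member has the lower barrier at B3LYP-D3(BJ)/def2-SVP and at B3LYP-D3(BJ)/def2-TZVP alike: the order holds.

How often such an estimate holds was counted on some computed cases of the class; for further cases it may hold less often.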